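Student: How high is the barrier for moving a hydroxymethyl carbon across to an aldehyde, and what does the saddle point look like?

Let us begin with what the forecaster could see, and what not. It had the two drawn structures, the list of bonds that change, and the question. It had no number of any calculation. The reactant is `C=C(C[CH:3]=[O:4])[CH:6]([NH2:2])[CH2:7]O` and the product is `[H]/[N:2]=[CH:6]/C(=C)C[CH:3]([OH:4])[CH2:7]O`. Reading the drawings side by side, C3-C7 forms and O4-H2 forms, while C7-C6 breaks and N2-H2 breaks. In the reactant N2 is an amine nitrogen on C6 and C3 is an aldehyde carbon. In the product N2 and C6 make an imine, and C3 bears a hydroxyl group and the hydroxymethyl carbon C7. The six atoms H2, N2, C6, C7, C3 and O4 form the ring of the transition state.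

From these drawings the forecaster reasoned toward a barrier. It reasoned that shifting a saturated carbon around such a ring should be costly. The forecaster argued that a strong carbon-carbon bond would have to be stretched a good deal while the new one was still long. In the forecaster's view a tetrahedral carbon could not bridge two centres as easily as a hydrogen could. The forecaster thought that the nitrogen would push electron density toward C6, and that the proton handed to O4 would make C3 a better target. It reasoned that these two events would support each other. The barrier was therefore expected to be high all the same.

On the geometry, the forecaster expected the breaking carbon-carbon bond to be clearly extended at the saddle point. It expected the proton to sit roughly between its two partners, nitrogen and oxygen. The forecaster assumed that bond breaking and bond making would be balanced in the ring, so that the transition state should be central.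

Now the calculation.

The energies are electronic energies at B3LYP-D3/TZVP in the gas phase, each side as the set optimised it: the energies and the saddle point come from the RGD1 data set, which assigned the saddle point to this reaction with a trained classifier and reports no path followed from it at a DFT level. Ours are the bond orders (Wiberg, IAO basis) and the IAO charges, at B3LYP-D3(BJ)/def2-SVP on the set's geometries.

Take the four distances of the ring as a group: the saddle point shows C3-C7 at 2.21 Å and O4-H2 at 1.73 Å and C7-C6 at 2.52 Å and N2-H2 at 1.04 Å at the transition state. The bond orders say how much of each change is there. On the two carbon-carbon bonds: C7-C6 has made 78% of its change in bond order, and C3-C7 has made 45% of its change in bond order. On the two bonds to the proton: N2-H2 has made 18% of its change in bond order, and O4-H2 has made 15% of its change in bond order. Set against each other, at the transition state, C7-C6 is further along than N2-H2. Over the whole ring, on average the four forming and breaking bonds stand at 39% of their change in bond order at the transition state. The charges at the two heteroatoms are a charge of -0.37 e on N2 and a charge of -0.53 e on O4.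

With the geometry in hand, we come to your question on the height. The calculation gives a 55.1 kcal/mol barrier above the reactant. Between the two sides it gives a -2.2 kcal/mol reaction energy. For the back reaction it gives a reverse barrier of 57.3 kcal/mol above the product.

That leaves the four items to go through one at a time. On the height: the blind forecast of 44.0 kcal/mol for the barrier came out 11.1 kcal/mol too low. On the breaking carbon-carbon bond: the blind forecast of 2.15 Å for C7-C6 at the transition state came out 0.37 Å too short. On the proton and the oxygen: the forecast of 1.35 Å for O4-H2 came out 0.38 Å too short. On the place of the saddle point between the two sides: the blind forecast that the transition state would be central does not hold: the transition state is early.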